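Start with what sits on the reacting atoms of this reaction: `[Cl:6][C:5][Cl:7].CC(C)OC[C:1]#[CH:8]>>CC(C)OC[C:1]1=[CH:8][C@:5]1([Cl:6])[Cl:7]`. As drawn, from left to right, this step is an addition of a singlet carbene to an alkyne (a cyclopropene forms). What do you find on the left? One molecule is dichlorocarbene, `[Cl:6][C:5][Cl:7]`: its carbon, C5, carries the two chlorines Cl6 and Cl7 and has two bonds, with no formal charge drawn on any atom. The other molecule is isopropyl propargyl ether, `[CH:8]#[C:1]COC(C)C`, and its reacting atoms are the two alkyne carbons. Which groups do those carbons carry? C8 is the alkyne end and carries one hydrogen. C1 carries a methylene group, and that methylene links through the ether oxygen to an isopropyl group. And on the right? One molecule stands there, `CC(C)OC[C:1]1=[CH:8][C:5]1([Cl:6])[Cl:7]`, and its ring has three atoms. Which bonds are gone? As drawn, no bond between two atoms is lost outright. C8-C1 is a triple bond in the alkyne and a double bond in the product. Which bonds are new? C5-C8 forms and C5-C1 forms, in the same step, and both start from the carbene carbon. C5 has four bonds in the product, two of them to chlorine. Everything here is at B3LYP-D3(BJ)/def2-SVP in the gas phase, the geometries and harmonic frequencies too; a reaction energy here is the product side's energy less the reactant side's, taken between the separate, relaxed molecules of the two sides; the class is one in which two molecules become one; free energies are for ideal gases at 298.15 K, each species at 1 atm. This step's reaction energy is -74.1 kcal/mol in electronic energy and -58.1 kcal/mol in free energy: a correction of +16.0 kcal/mol. +13.0 kcal/mol is the entropy term by itself: two freely moving molecules have become one, which trades translation and rotation for vibration; beside the entropy term stands +3.0 kcal/mol of zero-point energy and thermal enthalpy. Over 22,021 computed steps of every class in which two molecules become one (up to 28 non-hydrogen atoms), around a median of +18.1 kcal/mol, four in five of the corrections lie from +16.1 kcal/mol to +19.7 kcal/mol; a step of an unknown class can go by this: add 18.1 kcal/mol to its electronic reaction energy, give or take 2.0 kcal/mol. That margin comes from the classes counted, most of them cycloadditions, and does not hold for every class: many steps that join two molecules add only about 15 kcal/mol. The 239 steps counted for this class have their median correction at +16.0 kcal/mol, and four in five of the corrections lie between +15.2 kcal/mol and +16.9 kcal/mol; this step lies inside that range. The finer rule puts the reaction energy in free energy of a further step of the class at its electronic reaction energy plus 16.0 kcal/mol, margin 0.9 kcal/mol, as far as that range reaches from the median; a margin here is on the correction alone, not on the reaction energy's own accuracy. Here the rule by the count of molecules yields -56.0 kcal/mol and the calculation -58.1 kcal/mol: a gap of 2.1 kcal/mol, outside that rule's margin of 2.0 kcal/mol. The class's rule on this step: -74.1 kcal/mol plus 16.0 kcal/mol gives -58.1 kcal/mol, which is the computed value to the tenth; of the two the class's rule lands nearer. This step's electronic reaction energy is better taken from ωB97M-V/def2-TZVP, which on the same geometries gives -67.7 kcal/mol.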